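Which bonds have to be made, and which broken, in `[CH:3]#[N+:9][CH2-:1].C[Si](C)(C)OC[C:4]#[CH:6]>>C[Si](C)(C)OC[C:4]1=[CH:6][CH:3]=[N:9][CH2:1]1`?

As drawn, from left to right, this step is a 1,3-dipolar cycloaddition of a nitrile ylide to an alkyne.

C3-C6 forms and C1-C4 forms: two new bonds, each joining an end of the ylide to an end of the alkyne. No pair of atoms bonded on the left stands apart on the right, so no bond breaks outright. C6-C4 is a triple bond on the left and a double bond on the right. The triple bond from C3 to N9 also ends as a double bond.

What are the molecules on the two sides? On the left stand the nitrile ylide `C#[N+][CH2-]`, a chain of three heavy atoms, and the alkyne `C#CCO[Si](C)(C)C`, the trimethylsilyl ether of propargyl alcohol. On the right stands one molecule, `C[Si](C)(C)OCC1=CC=NC1`, with a five-membered ring of four carbons and one nitrogen and with no formal charges.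

What sits at the reacting atoms? In the ylide, C3 carries one hydrogen, N9 carries the formal positive charge, and C1 is a methylene end with the formal negative charge. In the alkyne, C6 is the terminal carbon with one hydrogen, and C4 carries a methylene group linked through oxygen to the trimethylsilyl group.

One set of geometries, optimised at B3LYP-D3(BJ)/def2-SVP, serves both levels; reaction energies are differences between the separate, relaxed molecules of the two sides; all energies are electronic energies in the gas phase.

The reaction energy of this step is -94.2 kcal/mol at B3LYP-D3(BJ)/def2-SVP, -96.9 kcal/mol at ωB97M-V/def2-TZVP; that is a shift of -2.7 kcal/mol.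

Over 296 counted steps of this class, the shift has its median at -2.9 kcal/mol; -4.5 kcal/mol to -2.2 kcal/mol holds eight of ten; this step is among those counted and lies inside that span.

As to a further step of the class, take 2.9 kcal/mol off the value at B3LYP-D3(BJ)/def2-SVP, and the result estimates that step's reaction energy at ωB97M-V/def2-TZVP; 1.6 kcal/mol is the margin (how far that span reaches from its median); the margin is on the shift between the two levels alone, not on how accurate either level is.

For this step the rule yields -94.2 kcal/mol less 2.9 kcal/mol, that is -97.1 kcal/mol; the calculation at ωB97M-V/def2-TZVP has -96.9 kcal/mol, a gap of 0.2 kcal/mol, inside the margin.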